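Bonds to make in `[CH:7]#[N+:2][NH-:6].C[C:4](C=O)=[CH2:3]>>C[C@:4]1(C=O)[CH:7]=[N:2][NH:6][CH2:3]1`: C7-C4 and N6-C3, with none to break outright. As drawn, from left to right, this step is a 1,3-dipolar cycloaddition of a nitrile imine to an alkene.

Left side, `[CH:7]#[N+:2][NH-:6]`: the nitrile imine, a chain of three heavy atoms. C7 carries one hydrogen and a triple bond to N2; N2 has a formal plus charge; N6 has one hydrogen and a formal minus charge. Its partner `C[C:4](C=O)=[CH2:3]` is the alkene: C3 is a methylene end, double-bonded to C4, and C4 bears a methyl group and an aldehyde group. Right side, `C[C@:4]1(C=O)[CH:7]=[N:2][NH:6][CH2:3]1`: a neutral five-membered ring running through C4, C7, N2, N6 and C3. C4-C3 drops to a single bond, and C7-N2, triple on the left, is double in the ring. The formal charges are gone from N2 and N6. C4 now has four carbon neighbours and is a stereocentre, drawn as one configuration.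

Both levels are run on one set of geometries, from B3LYP-D3(BJ)/def2-SVP; by reaction energy is meant the difference between the separate, relaxed molecules of the two sides; electronic energies in the gas phase are used throughout. For this step the calculation gives a reaction energy of -59.3 kcal/mol at M06-2X/def2-TZVP and of -62.3 kcal/mol at ωB97M-V/def2-TZVP: the reaction energy shifts by -3.0 kcal/mol. For this class (323 counted steps), the median shift is -3.4 kcal/mol and eight of ten fall between -4.1 kcal/mol and -2.9 kcal/mol; this step, one of those counted, lies inside that span. With a further step of this class in hand, the estimate of the reaction energy at ωB97M-V/def2-TZVP is the value at M06-2X/def2-TZVP less 3.4 kcal/mol; 0.7 kcal/mol is the margin, as far as that span reaches from the median; that margin is on the change of level alone. For this step the rule yields -59.3 kcal/mol less 3.4 kcal/mol, that is -62.7 kcal/mol; the value computed at ωB97M-V/def2-TZVP is -62.3 kcal/mol; the difference, 0.4 kcal/mol, is inside the margin.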